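The bonds to make and to break carry their atom labels in the reaction as drawn: `O=S(=O)(c1ccccc1)[N:1]=[N+:2]=[N-:9].C/[CH:7]=[CH:5]\CC#N>>C[C@@H:7]1[N:9]=[N:2][N:1](S(=O)(=O)c2ccccc2)[C@@H:5]1CC#N`. The step drawn here, read from left to right, is a 1,3-dipolar cycloaddition of an azide to an alkene. On the left stands benzenesulfonyl azide, a phenyl ring on a sulfur that bears two oxygens by double bonds. That sulfur is joined to N1, the end of a chain of three nitrogens. In the chain, N1 is double-bonded to N2 and N2 is double-bonded to N9, with a formal plus charge on N2 and a formal minus charge on N9. Its partner is an open-chain alkene with C5 double-bonded to C7. C7 bears a methyl group and one hydrogen; C5 bears one hydrogen and a methylene that carries the cyano group. The methyl group and that methylene are drawn cis across the double bond. On the right stands one molecule, and the new bonds in it are N1-C5 and N9-C7. C5-C7 drops to a single bond, and N1-N2 drops to a single bond. The product ring has five atoms, three nitrogens and two carbons, and runs from C5 to N1, N2, N9 and C7. N9 is double-bonded to N2 in this ring, and the drawing of the product carries zero formal charges. The benzenesulfonyl group sits on N1. The methyl group sits on C7 and the cyano-bearing methylene on C5, and both of these ring carbons are drawn as defined stereocentres. A reaction energy is the difference between the separate, relaxed molecules of the two sides; both levels are run on one set of geometries, from B3LYP-D3(BJ)/def2-SVP; electronic energies in the gas phase are used throughout. The reaction energy of this step is -30.4 kcal/mol at B3LYP-D3(BJ)/def2-SVP, -31.9 kcal/mol at ωB97M-V/def2-TZVP; that is a shift of -1.5 kcal/mol. Over 636 counted steps of this class, the shift has its median at -2.8 kcal/mol; -3.9 kcal/mol to -1.6 kcal/mol holds eight of ten; among those counted, this step lies over that span. Given a further step of the class, take 2.8 kcal/mol off its reaction energy at B3LYP-D3(BJ)/def2-SVP to estimate the one at ωB97M-V/def2-TZVP, with a margin of 1.2 kcal/mol (how far the span above reaches from its median); it is the shift's spread that the margin measures: how near either level comes to the true value is another matter. This step by the rule: -30.4 kcal/mol less 2.8 kcal/mol comes to -33.2 kcal/mol; the calculation at ωB97M-V/def2-TZVP has -31.9 kcal/mol; 1.3 kcal/mol apart, outside the margin.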